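`N#Cc1cccc([C@:9]23O[C@H:4]([CH:3]=[CH:5]2)[C:8](C(F)(F)F)=[C:7]3C(F)(F)F)c1`

The bridgehead C9 carries a phenyl ring with a cyano group on it, while the other bridgehead, C4, carries only hydrogen, and one oxygen atom links the two. Next to the bridgeheads lie two carbon bridges. C7 and C8 each bear a trifluoromethyl group and are joined by a double bond, with C7 attached to C9 and C8 attached to C4. C3 and C5 bear only hydrogen and are also joined by a double bond, with C3 attached to C4 and C5 attached to C9.

The reaction as drawn is `N#Cc1cccc([C@:9]23O[C@H:4]([CH:3]=[CH:5]2)[C:8](C(F)(F)F)=[C:7]3C(F)(F)F)c1>>N#Cc1cccc(-[c:9]2o[cH:4][c:8](C(F)(F)F)[c:7]2C(F)(F)F)c1.[CH:5]#[CH:3]`. The step drawn here, read from left to right, is a retro-Diels-Alder loss of an alkyne from a 7-oxanorbornadiene to a furan.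

Two bonds break, C9-C5 and C4-C3, and the unsubstituted bridge leaves as the alkyne. The atoms left behind, O, C9, C7, C8 and C4, make up a five-membered ring. In that ring, C9-C7 and C8-C4 gain double-bond character, and C7-C8 drops to a single bond, while in the leaving bridge C3-C5 rises to a triple bond.

The saddle point and the minima on both sides were optimised at B3LYP-D3(BJ)/def2-SVP, in gas phase. Energies at B3LYP-D3(BJ)/def2-TZVP and PBE0-D3(BJ)/def2-TZVP are single points on those same structures. Three questions are open. What does going from the geometry's own level to each of the other two do to the barrier? How high is the barrier at each level? What reaction energy does each level give for the loss of the alkyne?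

Barriers are counted from the reactant at its lowest located minimum; unless something else is named they are given in electronic energy, in the gas phase, at B3LYP-D3(BJ)/def2-SVP. The basis set is the first thing to change, with the functional kept. In electronic energy in the gas phase, the change from B3LYP-D3(BJ)/def2-SVP to B3LYP-D3(BJ)/def2-TZVP//B3LYP-D3(BJ)/def2-SVP lowers the barrier, counted from the reactant at its lowest located minimum, by 1.2 kcal/mol. The second single point changes the functional as well. In electronic energy in the gas phase, the change from B3LYP-D3(BJ)/def2-SVP to PBE0-D3(BJ)/def2-TZVP//B3LYP-D3(BJ)/def2-SVP raises the barrier, counted from the reactant at its lowest located minimum, by 4.4 kcal/mol. These shifts lead to the barriers themselves, taken in the same order. With the saddle point and the minima on both sides kept as optimised at B3LYP-D3(BJ)/def2-SVP, the barrier in electronic energy above the reactant at its lowest located minimum in the gas phase comes to 34.3 kcal/mol at B3LYP-D3(BJ)/def2-SVP, 33.1 kcal/mol at B3LYP-D3(BJ)/def2-TZVP and 38.7 kcal/mol at PBE0-D3(BJ)/def2-TZVP.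

The last question compares the reactant with the furan and the alkyne as separate molecules. For this pair of sides, the geometry's own level yields a reaction energy of 12.5 kcal/mol in electronic energy between the separate, relaxed molecules of the two sides at B3LYP-D3(BJ)/def2-SVP in the gas phase. The first single point yields a reaction energy of 7.6 kcal/mol in electronic energy between the separate, relaxed molecules of the two sides at B3LYP-D3(BJ)/def2-TZVP//B3LYP-D3(BJ)/def2-SVP in the gas phase. The second single point yields a reaction energy of 17.7 kcal/mol in electronic energy between the separate, relaxed molecules of the two sides at PBE0-D3(BJ)/def2-TZVP//B3LYP-D3(BJ)/def2-SVP in the gas phase.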